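Groups at the reacting atoms in `COC(=O)[c:10]1[c:9]([O:5][CH2:2][CH:7]=[CH2:11])[cH:13][cH:6][cH:12][cH:3]1>>COC(=O)[C:10]1=[CH:3][CH:12]=[CH:6][C@@H:13]([CH2:11][CH:7]=[CH2:2])[C:9]1=[O:5]`: ring carbon C9 bears the allyl ether oxygen O5, its neighbour C10 bears the methyl ester group, and its other neighbour C13 bears a hydrogen.

The step drawn here, read from left to right, is a Claisen-type [3,3]-sigmatropic rearrangement of an allyl vinyl or allyl aryl ether, sulfide or amine.

The reactant `[CH2:11]=[CH:7][CH2:2][O:5][c:9]1[cH:13][cH:6][cH:12][cH:3][c:10]1C(=O)OC` is a methyl benzoate with an allyloxy group ortho to the ester; the allyl chain runs from the methylene C2 through C7 to the terminal methylene C11. The product `[CH2:2]=[CH:7][CH2:11][C@@H:13]1[CH:6]=[CH:12][CH:3]=[C:10](C(=O)OC)[C:9]1=[O:5]` is a cyclohexadienone with C9 as its ketone carbon. C13 is a ring carbon with one hydrogen and an allyl group, and it is a stereocentre as drawn. The new bond is C13-C11, and O5-C2 breaks. C9-O5 rises to a double bond. In the chain, C2-C7 rises to a double bond and C7-C11 drops to a single bond, which leaves C2 as the terminal methylene of the allyl group on C13. In the ring, C13-C9, C9-C10, C13-C6 and C12-C3 drop to single bonds, and C6-C12 and C3-C10 rise to double bonds. At the saddle point, six of the labelled atoms form a chair ring.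

The structures are the gas-phase ones throughout, and a solvent model is laid on them in single-point calculations; the barriers told here are electronic energies, all at B3LYP-D3(BJ)/def2-SVP; barriers are heights above the reactant at its lowest located minimum. The barrier of this step is 33.5 kcal/mol in the gas phase, 32.5 kcal/mol in a conductor-like polarizable continuum model of toluene; that makes a shift of -1.0 kcal/mol. In the class as counted, 2,229 steps, the shift of the barrier has -0.6 kcal/mol as its median and -1.1 kcal/mol to -0.1 kcal/mol as the span of eight in ten; this step, itself counted, lies within that span. For a further step that belongs to this class, the estimate of the barrier in the conductor-like model of toluene is the value in the gas phase less 0.6 kcal/mol, the margin being 0.5 kcal/mol (so far does the span reach from its median); such a margin leaves the continuum model's own error aside; more than half of the median shift is margin here (0.5 kcal/mol of 0.6 kcal/mol): the direction carries to a further step, the size much less so. Worked through for this step, 33.5 kcal/mol less 0.6 kcal/mol equals 32.9 kcal/mol; the calculation in the conductor-like model of toluene gives 32.5 kcal/mol; the two lie 0.4 kcal/mol apart, inside the margin; without the 0.6 kcal/mol of the rule the gap is 1.0 kcal/mol.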